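Start with what sits on the reacting atoms in `O=[C:7]=[CH:8]Cl.Clc1ccccc1[CH:6]=[O:1]>>O=[C:7]1[C@H:8](Cl)[C@@H:6](c2ccccc2Cl)[O:1]1`. On the left stands a ketene, `O=[C:7]=[CH:8]Cl`: C7 is the central carbon of its cumulated chain, with a double bond to the terminal oxygen and a double bond to C8, and C8 carries one hydrogen and one chlorine. Its partner is an aldehyde, `[O:1]=[CH:6]c1ccccc1Cl`: C6 carries one hydrogen, a double bond to O1 and a benzene ring, and that ring has a chlorine on the carbon next to the one joined to C6. As drawn, from left to right, this step is a [2+2] cycloaddition of a ketene with a carbonyl compound to a beta-lactone.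

Two bonds form, and both run between the two molecules: C8-C6 joins the chlorine-bearing ketene carbon to the aldehyde carbon, and C7-O1 joins the central ketene carbon to the aldehyde oxygen. C8-C7 drops to a single bond. C6-O1 drops to a single bond.

The product, `O=[C:7]1[O:1][C@H:6](c2ccccc2Cl)[C@H:8]1Cl`, holds a four-membered ring. Its members, in order around, are O1, C7, C8 and C6. C7 keeps the terminal oxygen as a carbonyl group and now bears O1 as well as C8. C8 now bears C6 alongside its chlorine and hydrogen, and C6 has O1 as a single-bonded ring neighbour alongside its hydrogen and the chlorinated benzene ring. The chlorine on the benzene ring takes no part in any bond change, and neither does the one on C8: both stay in place from left to right. C8 and C6 are both drawn as stereocentres, each with a defined configuration, and they stand side by side in the ring.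

Electronic energies in the gas phase, barriers from the separated molecules; both levels on geometries from B3LYP-D3(BJ)/def2-SVP. The barrier of this step: 13.0 kcal/mol at B3LYP/def2-SVP; 8.5 kcal/mol at B3LYP-D3(BJ)/def2-SVP; the move, -4.5 kcal/mol. The class's own record, 357 steps computed alike: a median move of -5.8 kcal/mol, eight of ten from -7.6 kcal/mol to -4.4 kcal/mol: this step lies inside that span. Add the class's median to a barrier at B3LYP/def2-SVP: in eight of ten or more of these steps the sum lay within 1.8 kcal/mol of the barrier at B3LYP-D3(BJ)/def2-SVP; on a next step of the class allow for as much. For this step too the sum came within the allowance: 7.2 kcal/mol, 1.3 kcal/mol from its barrier at B3LYP-D3(BJ)/def2-SVP.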